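Notes for later, groups before anything else: `CC/[CH:2]=[N+:3](/C)[O-:6].CC[C:4]#[CH:1]>>CC[C@H:2]1[N:3](C)[O:6][CH:1]=[C:4]1CC`. C2 carries an ethyl group and one hydrogen and is double-bonded to N3. N3 carries a methyl group and O6, with a formal plus on N3 and a formal minus on O6. On the other partner, C1 is the terminal carbon with its hydrogen, and C4 carries the second ethyl group.

Across the arrow, two bonds form: C2-C4 and O6-C1. C2-N3 drops to a single bond and C4-C1 drops to a double bond. In the product, C2, N3, O6, C1 and C4 make up a five-membered ring, with the two ethyl groups on the neighbouring ring atoms C2 and C4. C2 is a stereocentre as drawn.

The step drawn here, read from left to right, is a 1,3-dipolar cycloaddition of a nitrone to an alkyne.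

At the saddle point of this step the reacting atoms form a ring of five atoms. That structure and the minima on both sides were optimised at B3LYP-D3(BJ)/def2-SVP, and every other level is a single point on those geometries. Two things are open. How high is the barrier, and what is the reaction energy? And how far do those numbers differ from level to level?

The level is B3LYP-D3(BJ)/def2-SVP in the gas phase, the energies are given in electronic energy and a barrier is counted from the separated molecules, unless something else is named. The calculation has a barrier that comes to 11.4 kcal/mol in electronic energy above the separated molecules at B3LYP-D3(BJ)/def2-SVP in the gas phase. For the step as a whole it has a reaction energy that comes to -47.4 kcal/mol in electronic energy between the separate, relaxed molecules of the two sides at B3LYP-D3(BJ)/def2-SVP in the gas phase. Each shift in these notes is measured against that barrier.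

Now the single points, beginning with the two that share the basis set of the optimisation. One of them brings a barrier that comes to 18.7 kcal/mol in electronic energy above the separated molecules at B3LYP/def2-SVP//B3LYP-D3(BJ)/def2-SVP in the gas phase. The step as a whole then has a reaction energy that comes to -40.3 kcal/mol in electronic energy between the separate, relaxed molecules of the two sides at B3LYP/def2-SVP//B3LYP-D3(BJ)/def2-SVP in the gas phase. With B3LYP-D3(BJ)/def2-SVP as the reference, B3LYP/def2-SVP//B3LYP-D3(BJ)/def2-SVP gives a barrier, counted from the separated molecules, that is 7.3 kcal/mol higher, in electronic energy in the gas phase.

The other brings a barrier that comes to 10.1 kcal/mol in electronic energy above the separated molecules at PBE0-D3(BJ)/def2-SVP//B3LYP-D3(BJ)/def2-SVP in the gas phase. Its counterpart for the whole step is a reaction energy that comes to -54.6 kcal/mol in electronic energy between the separate, relaxed molecules of the two sides at PBE0-D3(BJ)/def2-SVP//B3LYP-D3(BJ)/def2-SVP in the gas phase. With B3LYP-D3(BJ)/def2-SVP as the reference, PBE0-D3(BJ)/def2-SVP//B3LYP-D3(BJ)/def2-SVP gives a barrier, counted from the separated molecules, that is 1.3 kcal/mol lower, in electronic energy in the gas phase.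

What happens to the numbers once the basis set changes? Two single points remain, and they share a basis set of their own. The first has a barrier that comes to 10.4 kcal/mol in electronic energy above the separated molecules at B3LYP-D3(BJ)/6-31G(d)//B3LYP-D3(BJ)/def2-SVP in the gas phase. Over the whole step it has a reaction energy that comes to -49.2 kcal/mol in electronic energy between the separate, relaxed molecules of the two sides at B3LYP-D3(BJ)/6-31G(d)//B3LYP-D3(BJ)/def2-SVP in the gas phase. With B3LYP-D3(BJ)/def2-SVP as the reference, B3LYP-D3(BJ)/6-31G(d)//B3LYP-D3(BJ)/def2-SVP moves the barrier, counted from the separated molecules, by no more than 1.0 kcal/mol, in electronic energy in the gas phase: the two values count as about the same.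

The remaining one has a barrier that comes to 13.1 kcal/mol in electronic energy above the separated molecules at M06-2X/6-31G(d)//B3LYP-D3(BJ)/def2-SVP in the gas phase. For the whole step there is a reaction energy that comes to -53.2 kcal/mol in electronic energy between the separate, relaxed molecules of the two sides at M06-2X/6-31G(d)//B3LYP-D3(BJ)/def2-SVP in the gas phase. With B3LYP-D3(BJ)/def2-SVP as the reference, M06-2X/6-31G(d)//B3LYP-D3(BJ)/def2-SVP gives a barrier, counted from the separated molecules, that is 1.7 kcal/mol higher, in electronic energy in the gas phase. Outside that comparison, ωB97M-V/def2-TZVP, which benchmarks usually find more accurate, gives this step a barrier of 16.3 kcal/mol and a reaction energy of -47.4 kcal/mol on the same geometries.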